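In `C[Si](C)(C)c1ccc(-[c:4]2[n:8][s:3][c:7](=O)[o:5]2)cc1>>C[Si](C)(C)c1ccc([C:4]#[N+:8][S-:3])cc1.O=[C:7]=[O:5]` the bonds to be broken are C4-O5 and S3-C7. The step drawn here, read from left to right, is a loss of carbon dioxide from a 1,3,4-oxathiazol-2-one to a nitrile sulfide. The reactant `C[Si](C)(C)c1ccc(-[c:4]2[n:8][s:3][c:7](=O)[o:5]2)cc1` is a neutral molecule built from two rings joined by one bond. One is a five-membered ring of two carbons, one nitrogen, one oxygen and one sulfur; the other is a benzene ring. In the five-membered ring, C4 is bonded to N8 and O5, C7 is bonded to S3 and O5, and N8 is joined to S3. C7 also carries a doubly bonded oxygen outside the ring, and that oxygen bears no label. C4 carries the benzene ring, and the trimethylsilyl group stands para to C4 on that benzene ring. Breaking C4-O5 and S3-C7 opens the five-membered ring at two places and cuts the molecule into two fragments. Neither fragment contains a bond between a new pair of atoms. One fragment holds C7, O5 and the unlabelled oxygen: this is carbon dioxide, `O=[C:7]=[O:5]`, with C7 doubly bonded to each oxygen. The other fragment is `C[Si](C)(C)c1ccc([C:4]#[N+:8][S-:3])cc1`, in which the benzene ring stands on C4 and C4 is triply bonded to N8. S3 has N8 as its single neighbour at the end of this chain. The drawing of this product places a formal positive charge on N8 and a formal negative charge on S3. The two levels differ in how the energy is computed, not in the structures: the geometries are those of B3LYP-D3(BJ)/def2-SVP; each reaction energy is taken between the separate, relaxed molecules of the two sides; the energies are electronic, in the gas phase. At M06-2X/def2-TZVP this step's reaction energy is 17.0 kcal/mol; at ωB97M-V/def2-TZVP it is 21.7 kcal/mol: the reaction energy shifts by +4.7 kcal/mol. Within the class, over 261 counted steps, the median shift is +4.7 kcal/mol, with eight of ten between +4.4 kcal/mol and +5.0 kcal/mol; this step is among those counted and lies inside that span. For a further step of this class, its reaction energy at M06-2X/def2-TZVP plus 4.7 kcal/mol stands for the one at ωB97M-V/def2-TZVP, usually to within 0.3 kcal/mol (how far that span reaches from its median); the margin is on the shift between the two levels alone, not on how accurate either level is. On this step 17.0 kcal/mol plus 4.7 kcal/mol gives 21.7 kcal/mol, which is the value computed at ωB97M-V/def2-TZVP to the tenth.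

How often such an estimate holds was counted on some computed cases of the class; for further cases it may hold less often.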